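In `C[C:4](C)=[N+:2](Cc1ccccc1)[BH3-:9]>>C[CH:4](C)[N:2](Cc1ccccc1)[BH2:9]`, the bond to be made is H9-C4 and the bond to be broken is B9-H9. The step drawn here, read from left to right, is a hydride shift from boron to carbon in the Lewis adduct of a borane and an imine. The step starts from the Lewis adduct of the borane and the imine, and the B-N bond stays; the saddle point and the path are computed here for that adduct alone, in the gas phase. The reactant, `[BH3-:9][N+:2](Cc1ccccc1)=[C:4](C)C`, carries a formal positive charge on N2 and a formal negative charge on B9. N2 has three neighbours: C4, B9 and the methylene carbon of a benzyl group. C4 is joined to N2 by a double bond and bears two methyl groups. B9 has four neighbours, N2 and three hydrogens, and one of these hydrogens is H9. H9 passes from B9 to C4, and C4-N2 drops to a single bond. In the product, `[BH2:9][N:2](Cc1ccccc1)[CH:4](C)C`, C4 has four neighbours, N2, the former H9 and the two methyl carbons, and forms an isopropyl group on N2. B9 has three neighbours there, N2 and two hydrogens. The drawing of the product places a formal charge on neither N2 nor B9. The barriers told here are electronic energies, all at B3LYP-D3(BJ)/def2-SVP; every structure stays as optimised in the gas phase; a solvent model changes the energy alone; a barrier is counted from the reactant at its lowest located minimum. This step's barrier is 27.2 kcal/mol in the gas phase and 28.6 kcal/mol in a conductor-like polarizable continuum model of toluene, a shift of +1.4 kcal/mol with the change of medium. Taking the 108 counted steps of the class together, eight of ten shifts lie from +1.0 kcal/mol to +1.8 kcal/mol, around a median of +1.4 kcal/mol; this step is one of the counted; it lies within that span. With a further step of the class in view, the class's rule gives that step's barrier in the conductor-like model of toluene as the one in the gas phase plus 1.4 kcal/mol, plus or minus 0.4 kcal/mol, the farthest that the span runs from its median; such a margin leaves the continuum model's own error aside. For the step at hand, 27.2 kcal/mol plus 1.4 kcal/mol gives 28.6 kcal/mol, the very value computed in the conductor-like model of toluene, to the tenth; with nothing added the gap would be 1.4 kcal/mol.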